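`C[O:1][c:4]1cc(/C=C2\OC(O)=C(c3cc(Cl)cc(Cl)c3)C2=O)c[cH:10][c:2]1-[c:7]1[c:3](C(F)(F)[F:9])ccc[cH:6]1`

A: How high is the barrier to turning about C2-C7 in this compound?

B: Let us start from the drawing: `C[O:1][c:4]1cc(/C=C2\OC(O)=C(c3cc(Cl)cc(Cl)c3)C2=O)c[cH:10][c:2]1-[c:7]1[c:3](C(F)(F)[F:9])ccc[cH:6]1`. Geometries and energies come from OrbMol v2, a neural network potential.

A: I see two benzene rings joined through C2-C7. The ring of C2 also carries a carbon chain link, an exocyclic alkene, leading to a five-membered ring with a ring oxygen, a ketone, a hydroxyl group and a dichlorophenyl group. What kind of motion are we following?

B: What happens here is a rotation about the bond between two aromatic rings, by way of the flat form.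

A: Which groups flank the axis on each ring?

B: Around C2-C7, C10 bears a hydrogen, C4 bears a methoxy group, C6 bears a hydrogen and C3 bears a trifluoromethyl group.

A: Which atoms face each other on the way through?

B: At the transition state C4 faces C6 and C10 faces C3.

A: How far do the rings turn between the three points?

B: In the first minimum the twist about C2-C7 is about 85°, at the transition state 0°, in the second minimum about 85°.

A: How tight do the two passing edges get?

B: Where C4 passes C6, O1···H6 closes to 1.87 Å at the transition state. At the transition state, where C10 meets C3, H10···F9 is down to 2.04 Å.

A: What happens to the axis bond and the angle beside it?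

B: C2-C7 goes from 1.49 Å in the first minimum to 1.52 Å at the transition state and to 1.49 Å in the second minimum. The angle C2-C7-C3 is 123° in the first minimum, 128° at the transition state and 123° in the second minimum.

A: Now the energies: how high is the top of the path?

B: The zero is the starting minimum, the scale gas-phase electronic energy, save where noted. The path crosses a saddle point 17.4 kcal/mol above the start in electronic energy. Only one starting conformer was followed. The thermal correction gives 18.9 kcal/mol as the free energy of activation at 298 K (low modes after Grimme).

A: Do the two ends of the path differ in energy?

B: End minus start is 0.0 kcal/mol in electronic energy, too little to call one the lower. The free energy of the step at 298 K comes to 0.0 kcal/mol.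

A: What reference level stands behind these numbers?

B: The potential's training target was ωB97M-V/def2-TZVPD, which it reproduces approximately.

A: Did the calculation follow every way through?

B: A second flat form, C4 beside C3, was left out.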